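Let me start from the drawing. The step is `CC[C@:3]1(c2cccc(C#N)c2)[CH2:4][C:9](=O)[O:6]1>>CC[C:3](c1cccc(C#N)c1)=[O:6].O=[C:9]=[CH2:4]`. I take the ring atoms one by one. C3 is a quaternary carbon. It carries an ethyl group and a phenyl ring with a cyano group, and it is bonded to O6 and to C4. The cyano group sits on the phenyl ring, outside the reacting atoms. C4 is a methylene carbon with two hydrogens. Its neighbours are C3 and C9. C9 is the carbonyl carbon: it holds a doubly bonded oxygen, and its ring bonds go to C4 and O6. O6 links C9 back to C3. That closes a four-membered ring.

As drawn, from left to right, this step is a [2+2] cycloreversion of a beta-lactone to a ketene and a carbonyl compound.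

Now I count what has to change. Two ring bonds break: C4-C3 and O6-C9. That leaves two fragments. One holds C3 and O6, with the ethyl group and the aryl ring still on C3. C3-O6 rises to a double bond. That fragment is a ketone, `CCC(=O)c1cccc(C#N)c1`. The other fragment holds C4 and C9, and the carbonyl oxygen stays on C9. C4-C9 rises to a double bond. That fragment is ketene, `C=C=O`.

The structures are settled. I fix my terms for the path. Energies are given in electronic energy at B3LYP-D3(BJ)/def2-SVP in the gas phase, unless something else is named, and a barrier is counted from the minimum at the reactant end of the path. Also, the bond orders are of Wiberg's kind, in the IAO basis and the charges are IAO charges.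

I follow the two ring bonds along the path. I look at C4-C3 and O6-C9. 50% into the stretch of the path in which the bonds change, the electronic energy at B3LYP-D3(BJ)/def2-SVP in the gas phase stands at 47.6 kcal/mol above the minimum at the reactant end of the path; C4-C3 is 2.32 Å long (bond order 0.42), O6-C9 is 1.54 Å long (0.71).

Where does the transition state lie? The transition state comes at 59% of the stretch of the path in which the bonds change.

How far have the two breaking bonds come there? The two breaking bonds have made 57% of their change in bond order at the transition state, on average: by that measure (under 40% early, over 60% late) it is central; where it lies on the way, in per cent of the stretch, is another measure.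

How high is that pass? The calculation finds a 48.6 kcal/mol barrier in electronic energy above the minimum at the reactant end of the path at B3LYP-D3(BJ)/def2-SVP in the gas phase. Beside it stands a 55.0 kcal/mol barrier in electronic energy above the minimum at the reactant end of the path at ωB97M-V/def2-TZVP//B3LYP-D3(BJ)/def2-SVP in the gas phase.

The path runs in one stage.

I go on with C4-C3 and O6-C9 once more. 97% into the stretch of the path in which the bonds change, the electronic energy at B3LYP-D3(BJ)/def2-SVP in the gas phase stands at 35.3 kcal/mol above the minimum at the reactant end of the path; C4-C3 is 2.71 Å long (bond order 0.03), O6-C9 is 2.16 Å long (0.10).

At 97% of that stretch the path is not yet at its end: the energy there lies 13.0 kcal/mol above the minimum at the product end of the path. In the calculation the step costs a 22.3 kcal/mol reaction energy in electronic energy between the minima at the two ends of the path at B3LYP-D3(BJ)/def2-SVP in the gas phase.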